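The forecaster's first thought on seeing `[C@H:1](Cn1cc(c(=O)c2cc(ccc21)OC)C(O)=O)([CH2:3]n1cnc(c1)[N+]([O-])=O)[O:6][C:8](=[O:4])C>>OC(c1c(=O)c2cc(ccc2n(c1)C/[CH:1]=[CH:3]\n1cnc([N+]([O-])=O)c1)OC)=O.[C:8](C)([OH:4])=[O:6]` was that O4 would reach back for H3 on C3.

The drawing shows a loss of acetic acid from an acetate.

What can be read off the drawing? In the reactant, C1 bears O6 of the acetate, and its neighbour C3 bears H3 and a ring nitrogen of the nitroimidazole. C1-O6 and C3-H3 break, O4-H3 forms, C8-O4 drops to a single bond, and C1-C3 and O6-C8 rise to double bonds in the products.

How would the bonds share the work? The forecaster reasoned that no base would assist in the gas phase, so the step should pay for charge separation within one cyclic arrangement. It expected C1-O6 to stretch well ahead of the proton transfer. It pictured positive charge at C1 and negative charge spread over the acetate unit.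

What might the two nitrogen heterocycles change? The forecaster argued that the quinolone and nitroimidazole nitrogens should destabilise cationic character at C1. That should raise the barrier and hold back the cleavage of C1-O6. The forecaster thought H3 unusually acidic, since C3 carries a strongly electron-poor ring. It expected the new double bond to gain conjugation with the ring nitrogen. These effects should push the proton transfer further on and give a better balanced transition state.

What would that mean for the barrier? The forecaster expected the two influences to largely cancel. It assumed that the entropy change would be small. On that reasoning the forecaster guessed a barrier and two lengths at the saddle point, for C1-O6 and C3-H3.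

How large is the barrier, then? The zero is the path's first minimum, in gas-phase free energy (298 K, 1 atm, low modes after Grimme). Both geometries and energies stem from OrbMol v2, which is a neural network potential. The potential mimics ωB97M-V in def2-TZVPD. Each electronic energy holds a correction from a small network trained on like steps at the potential's target DFT level. For the step as a whole the computation yields a 3.6 kcal/mol reaction energy between the two end minima, with the products still together as one complex. The reactant faces a barrier that comes to 45.9 kcal/mol, and the blind forecast of 47.0 kcal/mol for the barrier lies 1.1 kcal/mol over the calculated value. The barrier comes from a single starting conformer.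

What do the bonds around the reacting centre show? GFN2-xTB yielded the bond orders, of Wiberg's kind. The transition state has a bond order of 1.42 for C8-O4 at the transition state, a bond order of 1.44 for O6-C8 and a bond order of 1.32 for C1-C3.

And the bond that forms? The saddle point shows O4-H3 of length 1.24 Å at the transition state and a bond order of 0.42 for O4-H3. The product side has an O4-H3 distance of 0.97 Å at the path's end.

What of the bond to the leaving oxygen? The optimised structures have C1-O6 of length 1.44 Å in the path's first minimum and C1-O6 measuring 1.90 Å in the transition state. For this length, the guess of 2.10 Å for C1-O6 is 0.20 Å longer than the calculated value. The same saddle point carries a bond order of 0.41 for C1-O6.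

That leaves the bond to the departing hydrogen. The computed saddle point carries a bond order of 0.40 for C3-H3. The geometries give C3-H3 measuring 1.09 Å in the path's first minimum and C3-H3 measuring 1.37 Å in the transition structure. The forecast of 1.33 Å for C3-H3 is 0.04 Å shorter than the calculated value. The thermal terms were taken from the uncorrected potential.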